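`COC[C@@:6]1([O:9][C:7](SC)=[S:3])CCC[CH2:2]1`

Two groups sit on C6, a carbon of the five-membered ring: a methoxymethyl group and the oxygen O9. O9 leads on to C7, which bears a methylthio group and a double bond to the sulfur S3. C2, the neighbour of C6 in the ring, carries H2. The step as drawn is `COC[C@@:6]1([O:9][C:7](SC)=[S:3])CCC[CH2:2]1>>COC[C:6]1=[CH:2]CCC1.CS[C:7](=[O:9])[SH:3]`. The step drawn here, read from left to right, is a Chugaev elimination. H2-S3 forms, and H2-C2 and C6-O9 break. C2-C6 rises to a double bond, O9-C7 rises to a double bond, and C7-S3 drops to a single bond.

The forecaster pictured S3 reaching over to H2 in a cyclic transition state with S3, C7, O9, C6, C2 and H2 as its six-membered ring. One concerted motion through a single transition state would mean a path in one stage. The forecaster reasoned that the tertiary carbon C6 would stabilise positive charge as C6-O9 stretched. It expected this cationic character to pull the cleavage of C6-O9 ahead of the transfer of H2, so C6-O9 should change before H2-S3. The forecaster thought that S3 could take up H2 comfortably at long distance, which would let the motion of H2 lag. With C6-O9 breaking advanced and H2-S3 only part formed, the transition state should sit roughly midway between reactant and product. The forecaster inferred a barrier height from the tertiary carbon and from S3 as internal base.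

The calculation now takes over. The level is B3LYP-D3(BJ)/def2-SVP in the gas phase, the energies are given in electronic energy and a barrier is counted from the minimum at the reactant end of the path, unless something else is named. The bond orders are of Wiberg's kind, in the IAO basis and the charges are IAO charges. Where does the transition state lie? 58% of the stretch of the path in which the bonds change lies before the transition state. Turning to H2 and O9, once 58% of the stretch of the path in which the bonds change lies behind, the electronic energy at B3LYP-D3(BJ)/def2-SVP in the gas phase has come to 25.5 kcal/mol above the minimum at the reactant end of the path; H2-S3 measures 1.91 Å (bond order 0.24), H2-C2 measures 1.20 Å (0.65), C6-O9 measures 2.26 Å (0.18). The blind forecast that the transition state would be central holds: at the transition state the three forming and breaking bonds stand, on average, at 44% of their change in bond order; under 40% counts as early and over 60% as late, so it is central; the per cent of the stretch measures something else, the place on the way.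

How high is the barrier? The calculation arrives at a 31.4 kcal/mol barrier in electronic energy above the minimum at the reactant end of the path at ωB97M-V/def2-TZVP//B3LYP-D3(BJ)/def2-SVP in the gas phase. Next to it stands a 25.5 kcal/mol barrier in electronic energy above the minimum at the reactant end of the path at B3LYP-D3(BJ)/def2-SVP in the gas phase. The blind forecast of 30.0 kcal/mol for the barrier in electronic energy above the minimum at the reactant end of the path at B3LYP-D3(BJ)/def2-SVP in the gas phase lies 4.5 kcal/mol over the calculated value.

Do the bonds change together or one after the other? The blind forecast that C6-O9 would change before H2-S3 along the path holds: along the path C6-O9 changes before H2-S3. C6-O9 has made half of its change by 34% of the stretch of the path in which the bonds change; H2-C2 has made half of its change by 70% of that stretch; H2-S3 has made half of its change by 71% of that stretch. Along the path H2-C2 and H2-S3 change together. On the form of the path, the blind forecast that the path would run in one stage holds: along the path the bonds change in one stage.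

Again at H2 and O9, once 98% of the stretch of the path in which the bonds change lies behind, the electronic energy at B3LYP-D3(BJ)/def2-SVP in the gas phase has come to 11.2 kcal/mol above the minimum at the reactant end of the path; H2-S3 measures 1.36 Å (bond order 0.89), H2-C2 measures 1.92 Å (0.06), C6-O9 measures 2.54 Å (0.02). The path goes on beyond the point at 98% of that stretch: the energy there is still 9.8 kcal/mol above the minimum at the product end of the path. The calculation gives a reaction energy that comes to 1.4 kcal/mol in electronic energy between the minima at the two ends of the path at B3LYP-D3(BJ)/def2-SVP in the gas phase.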